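`CN[C:1](=O)[C:5](=[O:8])[CH2:6]O`

Start with the drawing. The reactant is one open-chain molecule, and its reacting carbons run C1, C5, C6 in a row. C5 is a ketone carbon bearing O8 as its carbonyl oxygen. C1 is an amide carbonyl carbon, with its own oxygen and a nitrogen that carries a methyl group and a hydrogen. C6 is a methylene carbon carrying a hydroxyl group. The step as drawn: `CN[C:1](=O)[C:5](=[O:8])[CH2:6]O>>[O+:8]#[C-:5].CN[C:1](=O)[CH2:6]O`. A carbon-carbon bond forms, two carbon-carbon bonds break and a carbon-oxygen double bond becomes a triple bond: this step and the other members of its class, steps that start from one molecule, taken from two public data sets and computed anew, share this pattern of bonds. Membership goes by the changing bonds and by which of them share an atom, not by what else the molecule bears; the largest member has 10 non-hydrogen atoms.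

The two bonds that break are C1-C5 and C6-C5, the links from the ketone carbon to its neighbours in the chain. The bond that forms is C6-C1, which joins the methylene carbon directly to the amide carbon. At the saddle point C1, C5 and C6 form a ring of three atoms, and O8 lies outside it. One molecule gives two. The first product is carbon monoxide, made of C5 and O8 alone, drawn with a triple bond, a negative formal charge on C5 and a positive one on O8. The second is a hydroxy amide in which C1 now bears C6 where it bore C5.

Electronic energies in the gas phase, barriers from the minimum at the reactant end of the path; both levels on geometries from B3LYP-D3(BJ)/def2-SVP. -1.2 kcal/mol: by so much this step's barrier moves from B3LYP/def2-SVP, 70.2 kcal/mol, to B3LYP-D3(BJ)/def2-SVP, 69.0 kcal/mol. Among the 37 steps of its class computed alike the median move is -0.8 kcal/mol; between -1.5 kcal/mol and 0.0 kcal/mol lie eight of ten: this step lies inside that span. For a next step computed alike expect the barrier at B3LYP-D3(BJ)/def2-SVP within 0.8 kcal/mol of its barrier at B3LYP/def2-SVP plus the class's median: it held in eight of ten or more of these steps. Left as it stands, this step's 70.2 kcal/mol at B3LYP/def2-SVP lies 1.2 kcal/mol from its barrier at B3LYP-D3(BJ)/def2-SVP; once the median is added the distance is 0.4 kcal/mol (the sum: 69.4 kcal/mol): within the allowance. This step is itself among the 37 steps counted.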